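At the reactant end of the path, before any bond has started to change, two separate molecules are present, and the step as drawn runs `C[N-:5][N+:9]#[C:3]c1ccc(F)cc1.CO[C:2]#[CH:1]>>CO[c:2]1[n:5](C)[n:9][c:3](-c2ccc(F)cc2)[cH:1]1`.

As drawn, from left to right, this step is a 1,3-dipolar cycloaddition of a nitrile imine to an alkyne.

The nitrile imine `C[N-:5][N+:9]#[C:3]c1ccc(F)cc1` holds a chain of three reacting atoms, C3, N9 and N5. C3 is joined to N9 by a triple bond as drawn, and N9, which bears the formal positive charge, is joined to N5 by a single bond. N5 bears the formal negative charge. Each end of this chain carries one group: a methyl group sits on N5, and a para-fluorophenyl group sits on C3. The fluorine stands on the aryl ring, outside the set of reacting atoms. N9, the middle atom, bears no group at all.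

The alkyne `[CH:1]#[C:2]OC` supplies the other two reacting atoms, C1 and C2, joined by a triple bond. C1 is the terminal carbon and bears one hydrogen. C2 bears a methoxy group, attached through its oxygen.

Two bonds form, and each links an end of the chain to an end of the alkyne. C3-C1 joins the aryl-bearing carbon to the hydrogen-bearing alkyne carbon. N5-C2 joins the methyl-bearing nitrogen to the methoxy-bearing alkyne carbon. At the saddle point the reacting atoms C3, N9, N5, C2 and C1 form a ring.

No bond between the reacting atoms is cut outright. C3-N9 and C1-C2, each drawn as a triple bond in the reactants, stand as ring bonds in the product, and N9-N5 still links the two nitrogens there.

The product `CO[c:2]1[cH:1][c:3](-c2ccc(F)cc2)[n:9][n:5]1C` is a pyrazole whose ring runs C2, N5, N9, C3, C1 and back to C2. All the groups of the reactants are still in place on it. The methoxy group on C2 and the methyl group on N5 now stand on neighbouring ring atoms, the para-fluorophenyl group stands on C3, and the hydrogen on C1 lies between C3 and C2. N9 lies between N5 and C3 and still carries no group.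

A bond's progress is the share made of its change in Wiberg bond order from end to end of the path; the energies, electronic, in the gas phase, at B3LYP-D3(BJ)/def2-SVP, count from the complex of the two partners.

This step's barrier is 11.7 kcal/mol and its reaction energy -112.8 kcal/mol.

The saddle point in numbers: C3-C1 2.34 Å (bond order 0.21) and N5-C2 2.52 Å (bond order 0.15).

On the mean the two forming bonds have come 14% of their way at the saddle point; the 149 steps of its class computed alike show a median of 15%, eight of ten between 13% and 17%: this step lies at the lower edge of that span, within a point of its end.

Of these steps the half with a reaction energy of -107.9 kcal/mol or under has its saddle points at a median of 14%, the other half at 16%: 2 points apart, the more downhill half the less far along, but step by step the tie is weak (a correlation of +0.44 between reaction energy and progress; under +0.50): in this class the two halves do not part clearly; this step is of the more downhill half.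

Three classes, computed alike and ordered by their median reaction energies, each with that median and, behind it, the median of how far the bonds have come at its saddle points: this step's own class, 149 steps: -107.9 kcal/mol, 15%; 54 steps of the kind a ring closure of an alpha-diazoimine to a 1,2,3-triazole: -22.4 kcal/mol, 20%; 128 steps of the kind a loss of dihydrogen from a five-membered ring (a 1,4-elimination across the ring): +10.1 kcal/mol, 47%.

In this step's class the bonds have come within 2 points of the class's median in eight of ten or more of the steps: so much to allow for on a next step of the class.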